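I start with what is drawn: `CC[S@@:1]([CH2:9][CH3:7])=[N:6]C(=O)c1cc(F)cc(F)c1>>[CH2:7]=[CH2:9].CC[S:1][NH:6]C(=O)c1cc(F)cc(F)c1`. S1 is the centre of the left side. It carries two ethyl groups and a double bond to nitrogen N6. N6 carries a carbonyl group, and that carbonyl is joined to a benzene ring with two fluorine atoms. Only one ethyl group reacts. Its methylene carbon C9 is bonded to S1. Its methyl carbon C7 is bonded to C9 and holds H7. N6 and H7 are the two atoms to watch.

Now I read the two sides against each other. On the right, the former H7 is on N6, so the N-H bond H7-N6 forms. H7-C7 breaks. C9-S1 breaks. C7-C9 rises to a double bond. The two carbons leave as the alkene `C=C`. The sulfur keeps its other ethyl group and stays on nitrogen through a single link, which gives the sulfenamide `CCSNC(=O)c1cc(F)cc(F)c1`. I commit to that reading.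

The step drawn here, read from left to right, is a syn elimination of a sulfilimine over five centres, the nitrogen taking the beta hydrogen, giving an alkene and a sulfenamide.

The saddle point and the minima on both sides were optimised at B3LYP-D3(BJ)/def2-SVP. Every other level here is a single point on those geometries. I have three questions. How high is the saddle point above the reactant? What does each other level give for that same saddle point? How far does each of those numbers stand from the value at the geometry's own level?

Unless something else is named, barriers are counted from the reactant at its lowest located minimum and given in electronic energy, in the gas phase, at B3LYP-D3(BJ)/def2-SVP. At the geometry's own level, the step has a barrier of 26.1 kcal/mol in electronic energy above the reactant at its lowest located minimum at B3LYP-D3(BJ)/def2-SVP in the gas phase.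

Now the second question. I begin with a barrier of 26.6 kcal/mol in electronic energy above the reactant at its lowest located minimum at B3LYP/def2-SVP//B3LYP-D3(BJ)/def2-SVP in the gas phase. Next I take M06-2X/def2-TZVP, and that single point yields a barrier of 35.8 kcal/mol in electronic energy above the reactant at its lowest located minimum at M06-2X/def2-TZVP//B3LYP-D3(BJ)/def2-SVP in the gas phase. I finish with PBE0-D3(BJ)/def2-TZVP, where the saddle point stands at a barrier of 33.3 kcal/mol in electronic energy above the reactant at its lowest located minimum at PBE0-D3(BJ)/def2-TZVP//B3LYP-D3(BJ)/def2-SVP in the gas phase.

What about the two ends of the step? I take the same order again. The geometry's own level has a reaction energy of 3.2 kcal/mol in electronic energy between the separate, relaxed molecules of the two sides at B3LYP-D3(BJ)/def2-SVP in the gas phase. The single point with the same basis set comes to a reaction energy of -2.5 kcal/mol in electronic energy between the separate, relaxed molecules of the two sides at B3LYP/def2-SVP//B3LYP-D3(BJ)/def2-SVP in the gas phase. The third level yields a reaction energy of 6.3 kcal/mol in electronic energy between the separate, relaxed molecules of the two sides at M06-2X/def2-TZVP//B3LYP-D3(BJ)/def2-SVP in the gas phase. The fourth level brings a reaction energy of 11.9 kcal/mol in electronic energy between the separate, relaxed molecules of the two sides at PBE0-D3(BJ)/def2-TZVP//B3LYP-D3(BJ)/def2-SVP in the gas phase.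

Back to the saddle point, and to the third question. I go through the levels in the same order, one at a time.

With B3LYP-D3(BJ)/def2-SVP as the reference, B3LYP/def2-SVP//B3LYP-D3(BJ)/def2-SVP moves the barrier, counted from the reactant at its lowest located minimum, by no more than 0.5 kcal/mol, in electronic energy in the gas phase: the two values count as about the same.

What is the shift for the next single point?

With B3LYP-D3(BJ)/def2-SVP as the reference, M06-2X/def2-TZVP//B3LYP-D3(BJ)/def2-SVP gives a barrier, counted from the reactant at its lowest located minimum, that is 9.7 kcal/mol higher, in electronic energy in the gas phase.

One level remains.

With B3LYP-D3(BJ)/def2-SVP as the reference, PBE0-D3(BJ)/def2-TZVP//B3LYP-D3(BJ)/def2-SVP gives a barrier, counted from the reactant at its lowest located minimum, that is 7.2 kcal/mol higher, in electronic energy in the gas phase.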